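Note to self, groups on and around the reacting atoms, straight from the drawing: `C/[N+:3]([CH2-:4])=[CH:9]/[C:6](C)=O.C[Se][CH:2]=[CH2:1]>>C[Se][C@@H:2]1[C@@H:9]([C:6](C)=O)[N:3](C)[CH2:4][CH2:1]1`.

The step drawn here, read from left to right, is a 1,3-dipolar cycloaddition of an azomethine ylide to an alkene.

The ylide has its formal charges on two neighbouring atoms: N3 carries the plus and C4, a methylene end, carries the minus. N3 also bears a methyl group and a double bond to C9. C9 has one hydrogen and an acetyl group, and the carbonyl carbon of that acetyl group is C6, so a ketone sits directly on this reacting carbon.

The alkene is a vinyl unit on selenium. C1 is its terminal methylene, with two hydrogens and nothing else. C2 has one hydrogen and the selenium atom, and the selenium carries a methyl group. That puts one heteroatom directly on C2, while C1 has none.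

Now the pairing of the ends. Two bonds form. C9-C2 joins the carbon with the acetyl group to the carbon with the selenium. C4-C1 joins the two methylene ends. C2-C1 drops to a single bond, and so does N3-C9. As drawn, the bonds to selenium and the methyl group on N3 stay as they are.

What is new in the product is a five-membered ring, a pyrrolidine, made of C2, C9, N3, C4 and C1. N3 is now a neutral amine nitrogen with its methyl group, and the formal charges are gone. C2 now bears its selenium group and a hydrogen, C9 bears its acetyl group and a hydrogen, and both are stereocentres as drawn.

On geometries from B3LYP-D3(BJ)/def2-SVP throughout: electronic energies in the gas phase, with barriers from the complex of the two partners. The barriers here count from the complex to which the two molecules first bind: at B3LYP-D3(BJ)/def2-SVP it lies 6.3 kcal/mol below them, and from them the barrier would read -1.2 kcal/mol, a negative number. Keep basis-set superposition in mind: with a double-zeta basis, partners that sit close use each other's basis functions, so the complex and the saddle point both come out a few kcal/mol too low relative to the separated molecules. 5.1 kcal/mol at B3LYP-D3(BJ)/def2-SVP, 7.3 kcal/mol at ωB97M-V/def2-TZVP: this step's barrier moves by +2.2 kcal/mol between the two. The class's own record, 308 steps computed alike: a median move of +1.5 kcal/mol, eight of ten from +0.4 kcal/mol to +2.5 kcal/mol: this step lies inside that span. The barrier at B3LYP-D3(BJ)/def2-SVP with the class's median added came within 1.1 kcal/mol of the barrier at ωB97M-V/def2-TZVP in eight of ten or more of these steps: allow for as much on a next step of the class. For this step too the sum came within the allowance: 6.6 kcal/mol, 0.7 kcal/mol from its barrier at ωB97M-V/def2-TZVP; without the median added the miss is 2.2 kcal/mol; this step is itself among the 308 steps counted.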